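The ring of reacting atoms at the saddle point of `FC(F)(F)[C:5]([O:1][CH2:2][C:4]#[CH:9])=[CH2:6]>>FC(F)(F)[C:5](=[O:1])[CH2:6][CH:9]=[C:4]=[CH2:2]` has six members: O1, C2, C4, C9, C6 and C5.

What does the reactant already link? Its atoms form an open chain. C6, a methylene end, is doubly bonded to C5. C5 is joined to the ether oxygen O1, O1 to the methylene carbon C2, and C2 to C4. C4 is triply bonded to C9, which carries the terminal hydrogen. C5 also carries the trifluoromethyl group, which stands outside the set of reacting atoms.

Which bond must form? The two ends of the chain, C6 and C9, share no bond in the reactant. C6-C9 forms, and it is the one new bond of the step.

Which bond must break? O1-C2 breaks, and it is the one bond lost. The oxygen stays on C5, and C2 stays on C4.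

What happens to the other bonds of the chain? Four of them change order. On the oxygen side, C5-O1 rises to a double bond and C6-C5 drops to a single bond. On the other side, C2-C4 rises to a double bond, and C4-C9, a triple bond in the reactant, drops to a double bond. All of these changes belong to the same step.

What comes out? The product is `[CH2:2]=[C:4]=[CH:9][CH2:6][C:5](=[O:1])C(F)(F)F`, a ketone. Its carbonyl carbon C5 still bears the trifluoromethyl group, and C6 is now a methylene carbon between C5 and C9. C9, C4 and C2 make up an allene, with C4 at its centre and C2 as its methylene end.

How high is the saddle point that leads there?

Each number in a solvent rests on single points at the gas-phase geometries, in electronic energy at B3LYP-D3(BJ)/def2-SVP, and is set against the gas phase; the barrier is counted from the minimum at the reactant end of the path; up to 0.5 kcal/mol counts as about the same. For this step the calculation finds a barrier of 22.5 kcal/mol in the gas phase.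

In acetonitrile the conductor-like model lowers the barrier by 0.5 kcal/mol and SMD lowers it by 1.2 kcal/mol: the first counts as about the same as in the gas phase. In toluene the conductor-like model lowers the barrier by 0.2 kcal/mol and SMD lowers it by 1.1 kcal/mol: the first counts as about the same as in the gas phase. In the conductor-like model the barrier comes out about the same in acetonitrile and in toluene: 0.3 kcal/mol apart.

Charges are IAO charges. The labelled atoms are the oxygen O1 and the carbons C2, C4, C5, C6 and C9, and the bonds that change at them are C6-C9, which forms, O1-C2, which breaks, and C5-O1, C2-C4, C6-C5 and C4-C9, which change order. The labelled atoms bear 0.12 e more charge, whatever its sign, at the transition state than at the reactant end of the path. Of every 100 steps computed alike whose labelled atoms bear over 0.10 e more charge, signs aside, at the transition state, acetonitrile in the conductor-like model lowers the barrier in 71, leaves it about the same in 20 and raises it in 9: this step is one of the 20 with about the same barrier; in SMD acetonitrile lowers this step's barrier.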